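`O=[S@@:9]1[CH2:2][CH:7]=[CH:5][CH2:1][O:4]1>>O=[S:9]=[O:4].[CH2:2]=[CH:7][CH:5]=[CH2:1]`

`CC(=O)[C:7]1=[CH:5][CH2:1][O:4][S@:9](=O)[CH2:2]1>>CC(=O)[C:7]([CH:5]=[CH2:1])=[CH2:2].O=[S:9]=[O:4]`

The two reactions drawn here belong to one class: read from left to right, each is a retro-hetero-Diels-Alder loss of sulfur dioxide from a sultine to a diene.

The single change between the two structures stands on C7: the hydrogen member carries a hydrogen atom there, and the acetyl member carries an acetyl group. In both members the reactant is a six-membered ring that runs from S9 through C2, C7, C5, C1 and O4 back to S9, with a double bond between C7 and C5 and a further oxygen atom doubly bonded to S9 outside the ring. Two bonds break in both members, C2-S9 and C1-O4, and the drawing shows no bond forming between atoms that were unconnected. C2-C7 rises to a double bond, C5-C1 rises to a double bond, O4-S9 rises to a double bond, and C7-C5 drops to a single bond. C7 keeps both of its ring neighbours: no bond to it breaks, and it is bonded to C2, whose bond to S9 breaks. The changed group therefore sits on a reacting atom, one with two ring bonds that change order. Each reaction gives sulfur dioxide, from S9, O4 and the outer oxygen atom, and a diene with the carbon chain C2, C7, C5, C1: butadiene in the hydrogen member, and in the acetyl member that chain with the acetyl group on C7, an inner carbon of the diene.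

All barriers here are electronic energies from one level, B3LYP-D3(BJ)/def2-SVP; the two barriers have one kind of zero: the reactant at its lowest located minimum; each structure is the one optimised in the gas phase, and the solvent model is laid on it by a single point; no lower barrier is named where the two lie within 1.0 kcal/mol.

The hydrogen member comes to a barrier of 21.5 kcal/mol in the gas phase, the acetyl member to one of 23.8 kcal/mol: the hydrogen member has the lower one, by 2.3 kcal/mol.

In a conductor-like polarizable continuum model of toluene the calculation gives 21.4 kcal/mol for the hydrogen member and 24.2 kcal/mol for the acetyl member; the hydrogen member's is the lower by 2.8 kcal/mol.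

The change from the gas phase to the conductor-like model of toluene moves the hydrogen member's barrier by -0.1 kcal/mol and the acetyl member's by +0.4 kcal/mol; taken as the acetyl member's barrier less the hydrogen member's, the gap is +2.3 kcal/mol in the gas phase and +2.8 kcal/mol in the conductor-like model of toluene, a move of 0.5 kcal/mol.

Over 240 counted pairs, made of 221 reactions of this class, by size, the median move is 0.3 kcal/mol for a barrier and 0.2 kcal/mol for a gap, and eight gaps of ten move by 0.4 kcal/mol or less; the order that is called in the gas phase, in 117 pairs, stands in the conductor-like model of toluene in 112, is turned round in none and is too close to call in 5; the count holds this pair too.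

When a further pair of the class is taken up, carry the gap over from the gas phase to the conductor-like model of toluene unchanged and allow 0.4 kcal/mol, which covers eight cases of ten; a barrier by itself moves by 0.3 kcal/mol in the median, more than a gap (0.2 kcal/mol) but less than twice as far; none of these numbers says how accurate the continuum model is.

This pair's own move of the gap, 0.5 kcal/mol, lies beyond the 0.4 kcal/mol of eight in ten; the hydrogen member has the lower barrier in the gas phase and in the conductor-like model of toluene alike: the order holds.

How often such an estimate holds was counted on some computed cases of the class; for further cases it may hold less often.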